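In `[F:4][C:5][F:7].CCOC(=O)C(C)(C)[C:3]#[CH:8]>>CCOC(=O)C(C)(C)[C:3]1=[CH:8][C@@:5]1([F:4])[F:7]`, the carbon C5 bears two fluorine atoms, F4 and F7, while the two alkyne carbons differ in what they carry: C8 bears one hydrogen atom, and C3 is bonded to a quaternary carbon that holds two methyl groups and the carbonyl carbon of an ethyl ester group. The step drawn here, read from left to right, is an addition of a singlet carbene to an alkyne (a cyclopropene forms). The carbene `[F:4][C:5][F:7]` is a single carbon with two fluorine atoms and two bonds in all; it is drawn uncharged and holds no hydrogen. The alkyne `[CH:8]#[C:3]C(C)(C)C(=O)OCC` is terminal: its triple bond C8-C3 stands at the end of the chain, with C8 as the end atom. Along the chain from C3, the next atom is the quaternary carbon, then comes the carbonyl carbon of the ester group, whose single-bonded oxygen carries the ethyl group. The ester group thus stands one carbon away from C3, and its atoms carry no labels, as none of its bonds changes. Two bonds form in this step, C5-C8 and C5-C3, and both of them end at the same carbon, C5, so that one carbon becomes joined to both alkyne carbons. C8-C3 drops to a double bond. As drawn, no bond breaks, and neither alkyne carbon gives up its substituent. The product `CCOC(=O)C(C)(C)[C:3]1=[CH:8][C:5]1([F:4])[F:7]` holds a three-membered ring of C3, C8 and C5 with a double bond between C3 and C8; in it, C5 bears F4 and F7 beside its two ring bonds, C8 bears its hydrogen atom, and C3 bears the quaternary carbon. In this class two molecules meet at the saddle point; level, geometries and harmonic frequencies: B3LYP-D3(BJ)/def2-SVP; ideal gases, 298.15 K, 1 atm each; barriers count from the separated molecules. A Gibbs free energy of activation adds to the electronic barrier the changes in zero-point energy, thermal enthalpy and, times minus the temperature, entropy. In electronic energy 2.4 kcal/mol, in free energy 15.2 kcal/mol: this reaction's correction comes to +12.8 kcal/mol. By itself the entropy term is +12.6 kcal/mol: two molecules that moved freely are one unit at the saddle point, and that motion is now vibration. In the 35 reactions counted for this class the median correction is +11.8 kcal/mol, four in five from +10.7 kcal/mol to +12.3 kcal/mol; here it lies over that range. What to try on a further reaction of the class: add 11.8 kcal/mol, allow a margin of 1.1 kcal/mol; at least four cases in five stayed inside that. For this reaction the sum is 14.2 kcal/mol, the computed barrier 15.2 kcal/mol: a gap of 1.0 kcal/mol, inside the margin; the margin is the longer of that range's two sides from the median, so a reaction beyond the end nearer the median can still lie inside it.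

How often such an estimate holds was counted on some computed cases of the class; for further cases it may hold less often.

This step's electronic barrier is better taken from ωB97M-V/def2-TZVP, which on the same geometries gives 9.9 kcal/mol.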